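Study notes, one step, starting with the reacting atoms as drawn: `C[C:2]#[C:6]C.C[Si](C)(C)C[S:1][OH:7]>>C[Si](C)(C)C[S@:1](/[C:6](C)=[CH:2]/C)=[O:7]`. Each alkyne carbon, C2 and C6, carries one methyl group beside the triple bond, so the two ends differ only by their labels. On the other partner, S1 carries O7 and a methylene group, and that methylene bears the trimethylsilyl group; O7 carries H7. As drawn, from left to right, this step is a syn addition of a sulfenic acid to an alkyne over five centres, giving the vinyl sulfoxide.

Five atoms take part: C2, C6, S1, O7 and H7. Two bonds form and one breaks. The O7-H7 bond breaks and H7 ends up on C2 as the new C2-H7 bond, while S1 bonds to the opposite alkyne carbon in the new C6-S1 bond. In the product, C2-C6 is drawn as a double bond, with C2 bearing the former H7 and its methyl group and C6 bearing S1 and its methyl group. O7, with no hydrogen left on it, is drawn double-bonded to S1, and S1, now holding the methylene group, C6 and O7, is drawn as a stereocentre.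

Electronic energies in the gas phase, barriers from the separated molecules; both levels on geometries from B3LYP-D3(BJ)/def2-SVP. From B3LYP-D3(BJ)/def2-SVP to ωB97M-V/def2-TZVP this step's barrier goes from 9.3 kcal/mol to 15.7 kcal/mol: by +6.4 kcal/mol. The moves of 338 steps computed alike in its class have the median +6.1 kcal/mol; eight of ten are found in the span from +5.4 kcal/mol to +6.8 kcal/mol: this step lies inside that span. For a next step computed alike, put the ωB97M-V/def2-TZVP barrier at the B3LYP-D3(BJ)/def2-SVP barrier plus the class's median, allowance 0.7 kcal/mol: in the class itself that held for eight of ten or more of the steps. With no median added, this step's two barriers, 9.3 kcal/mol and 15.7 kcal/mol, are 6.4 kcal/mol apart; the class's median added gives a sum of 15.4 kcal/mol, 0.3 kcal/mol away: within the allowance. This step is one of the 338 steps counted.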